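`C[C:2](=[CH:9]\O)/[CH:10]=[C:6](\C)N>>C[C:2]1=[CH:10][C:6](C)(N)[CH:9]1O` is the first reaction, and `C[C@H](C[CH3:11])/[CH:7]=[NH+:5]\[CH-:12]N>>CC1C[CH2:11][CH:12](N)[NH:5][CH2:7]1` is the second reaction. How far does the gap between the barrier of the diene's closure to a four-membered ring and the barrier of the ring closure that carries a hydrogen from carbon to carbon move on the way from electronic energy to free energy?

The first reaction starts from `C[C:2](=[CH:9]\O)/[CH:10]=[C:6](\C)N`. It is an open chain of four carbons with two double bonds and one single bond between them, a conjugated diene. One end of the chain, C9, carries a hydroxyl group and a hydrogen. The other end, C6, carries an amino group and a methyl group. Of the two inner carbons, C2 bears a methyl group and C10 bears a hydrogen. The two ends of the chain meet: C6-C9 forms, and it is the one new bond of the whole event. The double bonds shift along the chain. C6-C10 drops to a single bond, C2-C9 drops to a single bond, and C2-C10 rises to a double bond. The result is `C[C:2]1=[CH:10][C:6](C)(N)[CH:9]1O`, a cyclobutene. Its ring has four members, all of them carbon. C6 is now a saturated ring carbon that still holds its methyl and amino groups, and C9 is a saturated ring carbon that still holds its hydroxyl group. Every hydrogen sits at the end on the atom where it sat at the start. At the saddle point the reacting atoms C2, C10, C6 and C9 form a ring of four atoms.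

The second reaction starts from `C[C@H](C[CH3:11])/[CH:7]=[NH+:5]\[CH-:12]N`. Here the drawing shows formal charges: N5 is positive and C12 is negative. C12 also bears an amino group and a hydrogen. On the other side of N5 stands C7, tied to it by a double bond. C7 hangs on a carbon that carries a methyl group and an ethyl group. The outer carbon of the ethyl group is C11, and H11 is one of its three hydrogens. Two bonds form and one breaks. C12-C11 forms, and the chain becomes a ring. C11-H11 breaks and C7-H11 forms, so the hydrogen ends on the carbon next to nitrogen. C7-N5 drops to a single bond. The product is `CC1C[CH2:11][CH:12](N)[NH:5][CH2:7]1`, a piperidine: a saturated six-membered ring with one nitrogen in it. Both formal charges are gone. C7 has turned into a ring methylene group, C11 into another, and C12 is a ring carbon that sits between two nitrogen atoms. At the saddle point the reacting atoms C11, H11, C7, N5 and C12 form a ring of five atoms.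

Read off the drawings, the two have some things in common. Each takes an open chain and closes it by a new carbon-carbon bond. In each, one of the two carbons that join bears an amino group. Each product is a ring with a methyl group on it. They also part in several ways. The ring made in the first reaction has four members, all carbon; the ring made in the second has six, one of them nitrogen. The first product keeps a double bond, while the second product has none. The first starting material is drawn neutral throughout and contains an oxygen; the second is drawn with a pair of opposite charges and contains two nitrogens. Set side by side on the drawings, one or more of the bonds that form or break in the second reaction end at a hydrogen atom, in the first reaction none does; both start from one molecule and end as one.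

Each barrier is counted from the minimum at the reactant end of the path; all stand at ωB97M-V/def2-TZVP on geometries from B3LYP-D3(BJ)/def2-SVP in the gas phase. Temperature 298.15 K; zero-point and thermal terms from a frequency calculation at B3LYP-D3(BJ)/def2-SVP. The first reaction's barrier in kcal/mol: electronic energy 33.9; with zero-point energy 32.8; enthalpy 32.3; free energy (harmonic, 1 atm) 33.6; free energy (low modes after Grimme, 1 M) 33.3. The second reaction's barrier in kcal/mol: electronic energy 37.5; with zero-point energy 35.0; enthalpy 34.3; free energy (harmonic, 1 atm) 36.2; free energy (low modes after Grimme, 1 M) 35.9. From 1 atm to 1 M neither free-energy barrier moves: in each reaction one species becomes one saddle point. The low modes' treatment after Grimme moves the first reaction's barrier by about -0.2 and the second's by about -0.4 kcal/mol in the last step, apart from the standard state.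

For the closure of the diene and the closure with the moving hydrogen, zero-point energy shifts the second reaction's barrier by -2.5 and the first reaction's by -1.1 kcal/mol; 1.4 kcal/mol lies between the two steps, and the lower one is the second reaction's. Counting the bonds to hydrogen off the two drawings leads to the next point: the first reaction has eleven modes above 2,500 cm-1 in the reactant and eleven at the saddle point; the second has fourteen and thirteen; in both the first count equals the number of bonds to hydrogen atoms. In the calculation, of the two zero-point steps the modes above 2,500 cm-1 give +0.1 in the first reaction and -4.3 kcal/mol in the second, 4.4 kcal/mol apart, the lower in the second reaction; all other modes together give -1.2 in the first and +1.8 kcal/mol in the second. Among pairs where one partner moves a hydrogen and the other keeps all of its hydrogens in place, the zero-point step is the lower where a hydrogen is among the atoms whose bonds form or break, as in 79 of 100 pairs of this kind. The modes above 2,500 cm-1 are the stretches of the bonds to hydrogen; in the second reaction the hydrogen whose bond breaks has no such stretch at the saddle point, and that stretch's zero-point energy comes off the barrier. Now the diene's closure among its relatives: -1.1 kcal/mol is the first reaction's zero-point step; the 2,894 reactions from one molecule with no hydrogen among the atoms whose bonds form or break, whose changing bonds close a ring of four, have a median of -1.9, with the first tenth at -3.3 and the last at -0.8 kcal/mol: it lies between the two tenths. Hydrogen shifts from carbon to carbon make up the other family: among the 830 reactions from one molecule, where a hydrogen goes from carbon to carbon, the zero-point step has a median of -3.7 and its first and last tenth at -5.2 and -2.7 kcal/mol: the second reaction's, -2.5 kcal/mol, lies above the last. Back to the question about the two ring closures: counted as the first reaction's barrier less the second's, the gap is -3.6 kcal/mol in electronic energy and -2.6 kcal/mol in free energy (low modes after Grimme, 1 M): it has moved by no more than 1.0 kcal/mol.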